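`C[C:7](=[CH2:9])[C-:5](c1c(F)c(F)c(F)c(F)c1F)[N+:1](C)=[CH2:2]`

C2-C9 is the one bond that has to be made in `C[C:7](=[CH2:9])[C-:5](c1c(F)c(F)c(F)c(F)c1F)[N+:1](C)=[CH2:2]>>C[C:7]1=[C:5](c2c(F)c(F)c(F)c(F)c2F)[N:1](C)[CH2:2][CH2:9]1`, and no atom has to leave a bonded partner. As drawn, from left to right, this step is a 1,5-electrocyclisation of a C-vinyl azomethine ylide. The reactant is an open-chain molecule with two formal charges, positive on N1 and negative on C5. Its reacting chain runs from the methylene carbon C2, double-bonded to N1, through C5 and C7 to the methylene carbon C9, double-bonded to C7. At the reacting atoms, N1 carries a methyl group, C5 a pentafluorophenyl group and C7 a methyl group of its own, while C2 and C9 each carry two hydrogens. The product is a five-membered ring containing one nitrogen atom and one carbon-carbon double bond. Read around it, the ring atoms are N1, C2, C9, C7 and C5, and C5 closes back onto N1. The new bond C2-C9 links the two methylene ends of the chain. N1-C2 drops to a single bond and C7-C9 drops to a single bond. C5-C7 rises to a double bond, which places the ring's double bond between the carbon bearing the pentafluorophenyl group and the carbon bearing the methyl group. The product carries no formal charges, and N1 in it has three single bonds, to C2, C5 and its methyl group. By reaction energy is meant the difference between the reactant and the product, each at its lowest located minimum; the two levels differ in how the energy is computed, not in the structures: the geometries are those of B3LYP-D3(BJ)/def2-SVP; the energies are electronic, in the gas phase. For this step the calculation gives a reaction energy of -43.5 kcal/mol at M06-2X/def2-TZVP and of -47.6 kcal/mol at ωB97M-V/def2-TZVP: the reaction energy shifts by -4.1 kcal/mol. Within the class, over 169 counted steps, the same change of level shifts the reaction energy by -3.5 kcal/mol in the median, by -4.4 kcal/mol to -2.1 kcal/mol in eight of ten; among those counted, this step lies inside that span. For a further step of this class, the reaction energy at ωB97M-V/def2-TZVP is estimated as the one at M06-2X/def2-TZVP less 3.5 kcal/mol, give or take 1.4 kcal/mol (how far that span reaches from its median); the margin tells how well the one level can stand in for the other in this class, not how accurate either is. This step by the rule: -43.5 kcal/mol less 3.5 kcal/mol comes to -47.0 kcal/mol; the value computed at ωB97M-V/def2-TZVP is -47.6 kcal/mol; the two values lie 0.6 kcal/mol apart, inside the margin; taken over unchanged, the value at M06-2X/def2-TZVP would lie 4.1 kcal/mol from the one at ωB97M-V/def2-TZVP.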